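`CO[C:1]1=[CH:5][O:4][C:9]1(C)C`

One group separates these two reactions: the substituent on C1 is a methoxy group in `CO[C:1]1=[CH:5][O:4][C:9]1(C)C` and a fluoro group in `C[C:9]1(C)[O:4][CH:5]=[C:1]1F`. The remainder of each molecule is identical, with O4, C5, C1 and C9 forming a four-membered ring and two methyl groups on C9. The ring opening, drawn here for the methoxy member, is `CO[C:1]1=[CH:5][O:4][C:9]1(C)C>>CO[C:1]([CH:5]=[O:4])=[C:9](C)C`. As drawn, O4-C9 breaks, C1-C9 rises to a double bond, O4-C5 rises to a double bond and C5-C1 drops to a single bond. The varied group stands on C1, an atom bonded directly to C9, and so it sits next to one end of the breaking bond and on neither end of it. Two drawn bonds at C1 change their character in this step, and the group is attached at the point where they meet.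

What does exchanging this one group do to the barrier? What happens at the breaking bond and its two end atoms at the transition state? And where does each step end?

Throughout, the level is ωB97M-V/def2-TZVP//B3LYP-D3(BJ)/def2-SVP in the gas phase and the energies are given in electronic energy, unless something else is named; a barrier is counted from the reactant at its lowest located minimum. Between the two ring openings, from the fluoro member to the methoxy member the barrier in electronic energy above the reactant at its lowest located minimum at ωB97M-V/def2-TZVP//B3LYP-D3(BJ)/def2-SVP in the gas phase goes up by 2.1 kcal/mol, from 29.6 kcal/mol to 31.7 kcal/mol.

The saddle point of each member comes next, and the bond to ask about there is O4-C9, the one bond that is drawn as breaking. Here charges are IAO charges and bond orders are Wiberg bond orders in the IAO basis, at B3LYP-D3(BJ)/def2-SVP. For this bond and its two end atoms, the two members are about the same in the O4-C9 distance, the charge on O4 and the charge on C9, all at the transition state. As for the place of the saddle point along the path, the transition state is central in both members.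

Each ring opening ends at an open-chain aldehyde, `COC(C=O)=C(C)C` for the methoxy member and `CC(C)=C(F)C=O` for the fluoro member. Setting these two end points side by side, the reaction energy in electronic energy between the separate, relaxed molecules of the two sides at ωB97M-V/def2-TZVP//B3LYP-D3(BJ)/def2-SVP in the gas phase for the fluoro member, -27.4 kcal/mol, is lower than that for the methoxy member, -21.1 kcal/mol.

A second set of barriers closes the comparison: the barrier in electronic energy above the reactant at its lowest located minimum at B3LYP-D3(BJ)/def2-SVP in the gas phase for the methoxy member, 27.3 kcal/mol, is higher than that for the fluoro member, 25.7 kcal/mol.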